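In `C[C:9]#[CH:5].CC(C)(C)[S:4][OH:6]>>CC(C)(C)[S@:4](/[CH:5]=[CH:9]/C)=[O:6]`, the alkyne carbon C5 carries one hydrogen and ends the chain, while its triple-bond partner C9 carries a methyl group. The other molecule has a tert-butyl group, a carbon with three methyl groups, on the sulfur S4, and S4 is joined to O6, which bears the hydrogen H6. The alkyne is propyne and its partner is tert-butanesulfenic acid. The triple bond between C5 and C9 is the only multiple bond in either reactant. The O6-H6 bond breaks, the C9-H6 bond forms at the methyl-bearing carbon, and the C5-S4 bond forms at the terminal carbon. In the product, C5 and C9 share a double bond, C9 bears the former H6 beside its methyl group, C5 bears S4, and O6 is doubly bonded to S4. 43 reactions that we have computed ourselves make up a card (the numbers of one class's reactions, counted together) of this reaction's class: each is, as drawn, a syn addition of a sulfenic acid to an alkyne over five centres, giving the vinyl sulfoxide; these reactions all pair a terminal alkyne with methanesulfenic acid or another sulfenic acid; the card takes, of each reaction, the path that forms the new stereogenic double bond in the (E) form. What changes across the card's reactions: the group on the triple bond and the group on the sulfur of a sulfenic acid; apart from that they are drawn alike. All energies here are electronic, at ωB97M-V/def2-TZVP//B3LYP-D3(BJ)/def2-SVP in the gas phase, and a barrier is measured from the separated molecules. 14.5 kcal/mol is the card's median barrier, and 9.9 kcal/mol to 17.8 kcal/mol holds eight of ten of its barriers. For a member left out, the estimate by the others' median lies 2.6 kcal/mol from its calculated barrier on the mean; it comes within two kcal/mol for 42% of the members. Made without this reaction, the estimate is 14.5 kcal/mol. The calculation on this reaction itself puts the barrier at 17.7 kcal/mol. The range of eight in ten of the card's barriers has this one at its upper edge, within 0.1 kcal/mol of that end. The estimate came out 3.2 kcal/mol too low, a miss larger than the card's mean error of 2.6 kcal/mol. At the saddle point, in eight of ten of the card's reactions C9-H6 measures between 1.41 Å and 1.57 Å; the card's estimate is 1.49 Å, the calculated length 1.47 Å; in eight of ten of the card's reactions C5-S4 measures between 2.28 Å and 2.38 Å; the card's estimate is 2.33 Å, the calculated length 2.35 Å; in eight of ten of the card's reactions O6-H6 measures between 1.09 Å and 1.19 Å; the card's estimate is 1.14 Å, the calculated length 1.15 Å.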